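Let us start with what the forecaster could see, and what it could not. It had the structures, the bonds that change, the level and the medium. It had no number from the calculation, so for the first stretch you and I will reason from the drawing alone.

Here is the step as drawn: `C[N:4]([CH2:3][CH:8]=[CH2:1])[C:7](c1ccc(F)cc1)=[CH2:9]>>C/[N:4]=[C:7](/c1ccc(F)cc1)[CH2:9][CH2:1][CH:8]=[CH2:3]`.

As drawn, from left to right, this step is a Claisen-type [3,3]-sigmatropic rearrangement of an allyl vinyl or allyl aryl ether, sulfide or amine.

Now read the left side with me. What is attached to N4? Three carbons: the methyl carbon, C3 and C7. C3 starts an allyl chain, with C3 joined to C8 and C8 double-bonded to C1. C7 carries the fluorophenyl ring and is double-bonded to C9.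

Which bonds have to change to reach the right side? C9-C1 forms and N4-C3 breaks. C7-N4 rises to a double bond and C3-C8 rises to a double bond, while C9-C7 drops to a single bond and C8-C1 drops to a single bond. So the reacting atoms form a ring of six atoms, running C9, C7, N4, C3, C8, C1.

What would you conclude from the drawing alone? The forecaster argued that a new carbon-nitrogen double bond and a new carbon-carbon single bond should make the product a comfortable sink. The forecaster judged the step clearly exothermic. The forecaster concluded that the transition state should resemble the reactant and be early. The forecaster expected C9-C1 to be still long at the transition state. It expected only a partial stretch of N4-C3.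

How high should the barrier be? The forecaster reasoned that the flexible allyl chain must be locked into the chair, and it expected entropy to add to the electronic barrier. It guessed a definite figure for that barrier, counted from the most stable form of the reactant.

Now turn to the calculation, and go straight to the saddle point. There the six atoms of the ring lie roughly as in the chair form of cyclohexane, not as in its boat form. The saddle point carries a single imaginary frequency of 547i cm-1, and the path runs in one stage.

Take the bond that breaks. The path opens with N4-C3 at 1.47 Å at the reactant end of the path. The saddle point has N4-C3 at 1.94 Å at the transition state. The forecast of 2.00 Å for N4-C3 came out 0.06 Å too long, which counts as a hit.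

And the bond that forms? The path closes with C9-C1 at 1.55 Å at the product end of the path. Back at the saddle point you find C9-C1 at 2.13 Å at the transition state. The forecast of 2.25 Å for C9-C1 came out 0.12 Å too long, which counts as a hit.

What does the imaginary mode do with these two bonds? Of the stretching of the two forming and breaking bonds in the imaginary mode, N4-C3 makes up 65%.

Next, the bonding itself. Bond orders are Wiberg bond orders in the IAO basis and charges are IAO charges, at B3LYP-D3(BJ)/def2-SVP. How far have the two bonds come? The saddle point shows a bond order of 0.45 for C9-C1 at the transition state and a bond order of 0.50 for N4-C3. The ring also holds a bond order of 1.36 for C7-N4 and a bond order of 1.39 for C3-C8. Beside them stand a bond order of 1.39 for C9-C7 and a bond order of 1.46 for C8-C1.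

Put these on a scale from one end of the path to the other. C9-C1 has made 46% of its change in bond order, and N4-C3 has made 49% of its change in bond order. On average the two forming and breaking bonds stand at 47% of their change in bond order, and N4-C3 and C9-C1 are about equally far along at the transition state. The blind forecast that the transition state would be early does not hold: the saddle point is central.

For the charges, compare N4 with a charge of -0.19 e at the reactant end of the path with N4 with a charge of -0.27 e at the transition state. Do the same for C9 with a charge of -0.39 e at the reactant end of the path and C9 with a charge of -0.29 e at the transition state.

Now the energies. Unless something else is named, an energy here is a free energy (low modes after Grimme, 1 M) at ωB97M-V/def2-TZVP on geometries from B3LYP-D3(BJ)/def2-SVP in the gas phase and a barrier is counted from the reactant at its lowest located minimum. Where does the step end up? The calculation arrives at a reaction energy of -6.9 kcal/mol at ωB97M-V/def2-TZVP//B3LYP-D3(BJ)/def2-SVP in the gas phase, in free energy (low modes after Grimme, 1 M), between the reactant and the product, each at its lowest located minimum.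

What does a continuum medium do to the barrier? At B3LYP-D3(BJ)/def2-SVP, in electronic energy, the SMD (solvation model based on density) continuum model of acetonitrile in place of the gas phase moves the barrier, counted from the reactant at its lowest located minimum, by 0.7 kcal/mol: the two values count as about the same. At B3LYP-D3(BJ)/def2-SVP, in electronic energy, the SMD (solvation model based on density) continuum model of toluene in place of the gas phase moves the barrier, counted from the reactant at its lowest located minimum, by 0.2 kcal/mol: the two values count as about the same.

And the height of the barrier itself? Keeping the structures of the saddle point and of the minima on both sides as B3LYP-D3(BJ)/def2-SVP gave them, the barrier in free energy (low modes after Grimme, 1 M) above the reactant at its lowest located minimum in the gas phase is 32.8 kcal/mol at B3LYP-D3(BJ)/def2-SVP, 35.8 kcal/mol at M06-2X/6-311+G(d,p), 34.3 kcal/mol at PBE0-D3(BJ)/def2-SVP, 33.4 kcal/mol at PBE0-D3(BJ)/def2-TZVP and 37.3 kcal/mol at ωB97M-V/def2-TZVP. The blind forecast of 27.0 kcal/mol for the barrier in free energy (low modes after Grimme, 1 M) above the reactant at its lowest located minimum at ωB97M-V/def2-TZVP//B3LYP-D3(BJ)/def2-SVP in the gas phase came out 10.3 kcal/mol too low.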